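The groups at the reacting atoms can be read straight off the drawing: `C[CH:5]=[C:1]=O.N[C:4](O)=[O:3]>>C[C@H:5]1[C:1](=O)[O:3][C@@:4]1(N)O`. This step is classed by the bonds that change in it: a carbon-carbon bond forms, a carbon-oxygen bond forms, a carbon-carbon double bond becomes a single bond and a carbon-oxygen double bond becomes a single bond; the other members are steps that start from two molecules, taken from a public data set and computed anew, that share this pattern. The class takes in which changing bonds share an atom and leaves out all else in a structure; in size the members go up to 10 non-hydrogen atoms. One molecule is methylketene, `C[CH:5]=[C:1]=O`. Its C5 carries a methyl group and one hydrogen and is double-bonded to C1. C1 is double-bonded to C5 on one side and to its own oxygen on the other, and it carries no hydrogen. The other molecule is carbamic acid, `N[C:4](O)=[O:3]`. Its C4 carries an amino group, a hydroxyl group and the doubly bound O3, and O3 has no other partner. The reacting atoms are C5 and C1 of the ketene, C4 and O3 of the acid. C5-C4 forms, and this new bond joins the carbon of the ketene that bears the methyl group to the carbon of the acid. C1-O3 forms, and this new bond joins the central carbon of the ketene to the oxygen of the acid. C5-C1 drops to a single bond. C4-O3 drops to a single bond. The product, `C[C@H:5]1[C:1](=O)[O:3][C@@:4]1(N)O`, is a ring ester with a new ring of four atoms. In that ring C1 bears the carbonyl oxygen, C5 bears the methyl group and a hydrogen, and C4 bears the amino and hydroxyl groups. C5 and C4 are both drawn with a defined configuration. In this class two molecules meet at the saddle point; its barriers here are measured from the separated molecules, at B3LYP-D3(BJ)/def2-SVP, on that level's own geometries and harmonic frequencies, each gas ideal at 1 atm, 298.15 K. A free energy of activation holds more than the electronic barrier: the changes in zero-point energy and thermal enthalpy, and the entropy change times minus the temperature. This step's barrier: 27.7 kcal/mol in electronic energy, 42.3 kcal/mol in free energy; the correction is +14.6 kcal/mol. Two molecules become one unit at the saddle point, so free motion turns into vibration: the entropy term alone comes to +14.1 kcal/mol. Counted over 181 of the class's steps, the correction has a median of +13.7 kcal/mol; the middle four fifths reach from +12.1 kcal/mol to +15.3 kcal/mol; the step told here lies inside that range. With 13.7 kcal/mol added, the electronic barrier met the barrier in free energy within 1.6 kcal/mol in at least four of five counted steps; the same serves for a further step of the class. On this step the rule predicts 41.4 kcal/mol, the calculation finds 42.3 kcal/mol, 0.9 kcal/mol away, inside the margin.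

How often such an estimate holds was counted on some computed cases of the class; for further cases it may hold less often.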